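The bonds to be made and broken go by the atom labels in this drawing: `CCC[CH2:6][C:5](=O)[N:9]=[N+:4]=[N-:7]>>CCC[CH2:6][N:9]=[C:5]=O.[N:4]#[N:7]`. As drawn, from left to right, this step is a Curtius rearrangement. One bond forms, C6-N9, and two bonds break, C6-C5 and N9-N4. On the left stands a single molecule, `CCC[CH2:6][C:5](=O)[N:9]=[N+:4]=[N-:7]`, pentanoyl azide: a straight four-carbon chain on a carbonyl carbon, with a chain of three nitrogens on the other side of that carbon. C5 is the carbonyl carbon, and it bears the oxygen, C6 and N9. C6 is the methylene carbon of the chain, with two hydrogens and a propyl tail on it. N9 is the azide nitrogen joined to C5, and it has a double bond to N4. N4 carries the formal plus charge. N7, the end of the nitrogen chain, carries the formal minus charge. C6 and N9 are both joined to C5 in the reactant, so the two atoms of the new bond stand one atom apart. When C6-C5 breaks, the butyl group parts from the carbonyl carbon; C6-N9 gives that group a new home on the nitrogen. When N9-N4 breaks, the nitrogen chain is cut in two. On the right stand two molecules. In `CCC[CH2:6][N:9]=[C:5]=O`, butyl isocyanate, C5-N9 rises to a double bond, and N9 now bears the butyl group and C5. In `[N:4]#[N:7]`, dinitrogen, N4-N7 rises to a triple bond, and the formal charges on N4 and N7 are gone. The geometries come from B3LYP-D3(BJ)/def2-SVP; the barriers, electronic energies in the gas phase, count from the reactant at its lowest located minimum. The barrier of this step: 31.7 kcal/mol at M06-2X/def2-TZVP; 27.8 kcal/mol at ωB97M-V/def2-TZVP; the move, -3.9 kcal/mol. The class's own record, 203 steps computed alike: a median move of -3.8 kcal/mol, eight of ten from -4.3 kcal/mol to -3.4 kcal/mol: this step lies inside that span. Add the class's median to a barrier at M06-2X/def2-TZVP: in eight of ten or more of these steps the sum lay within 0.5 kcal/mol of the barrier at ωB97M-V/def2-TZVP; on a next step of the class allow for as much. Held against this step: the sum, 27.9 kcal/mol, lies 0.1 kcal/mol from the barrier at ωB97M-V/def2-TZVP, 27.8 kcal/mol: inside the allowance.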